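The step is drawn here: `[Au+:4]<-1(<-[C:1](C)#[C:3]1c1c([NH2:5])ncc(c1)/C=C/C(N(C)Cc1n(c2c(cccc2)c1)C)=O)<-[P:2](C(C)(C)C)(C(C)(C)C)C>>[Au:4](<-[P:2](C)(C(C)(C)C)C(C)(C)C)[C:3]1c2cc(cnc2[NH2+:5][C:1]=1C)/C=C/C(=O)N(C)Cc1n(C)c2c(c1)cccc2`. Take the drawing from its far end, the indole, which has a methyl group on its nitrogen. The ring carbon beside that nitrogen carries a methylene group, and this leads to an amide nitrogen that also holds a methyl group. The amide carbonyl carries an alkene, and the alkene ends on a pyridine ring. That ring holds the amino nitrogen N5 on the carbon beside the ring nitrogen. The neighbouring ring carbon holds the alkyne through C3, and C1, at the other alkyne end, carries a methyl group. Both alkyne carbons lend electrons side-on to the metal, and there the walk arrives. At the start Au4 bears di-tert-butylmethylphosphine. Behind the energies and structures stands a neural network potential named OrbMol v2. As the drawing has it, C1-N5 forms while Au4-C1 breaks. What happens here is the closure of a five-membered ring by a neighbouring heteroatom on a gold-bound alkyne. The new ring holds N5, C1, C3 and the pyridine carbons that lie between C3 and N5, and it is fused to the pyridine. Au4 stays on C3 with its phosphine, N5 keeps both hydrogens, and the alkene, amide and indole are drawn alike in both structures. The system is a cation with one charge, computed without a counterion. This is a single step of the cycle, from a complex taken as already formed.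

The drawing leaves several questions open. How far has N5 come towards C1 at the saddle, and how far has Au4 moved from C1? How does the hold of Au4 on C3 change? What happens to the alkyne link, and to the angle at C3? Does the line through the phosphorus and the metal hold? And what does the step cost?

At the saddle point C1-N5 is 2.28 Å, at the end 1.52 Å. At the transition state Au4-C1 reads 2.84 Å; it is 2.29 Å at the start and 3.14 Å at the end. Au4-C3 is 2.30 Å at the start, 2.10 Å at the saddle and 2.07 Å at the end. C3-C1 passes from 1.23 Å through 1.26 Å at the saddle point to 1.34 Å. The angle Au4-C3-C1 moves from 74° through 113° at the saddle to 134°. At the saddle point the angle P2-Au4-C3 is 169°, at the end 170°.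

OrbMol v2 was fitted to ωB97M-V/def2-TZVPD, and a small network trained at this level on similar steps corrected its electronic energies. Zero-point energy is left out of the electronic energies. Gas-phase electronic energy is meant, measured from the first minimum, where nothing else is named. The step passes over an activation barrier of 16.5 kcal/mol in electronic energy. One starting conformer lies behind the barrier. The end lies 4.1 kcal/mol below the start in electronic energy. The profile also holds a return barrier of 20.6 kcal/mol in electronic energy. The saddle point carries a free energy barrier of 17.8 kcal/mol at 298 K and one atmosphere (Grimme's treatment of low modes). The correction enters the electronic energy only, and the thermal terms are the potential's own. The free energy of the step at 298 K comes to 0.7 kcal/mol.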